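`C=[C:8]([CH:5](C)[C:4]#[CH:1])[CH:2](C)C`

Note to self on the six-atom ring at the saddle point: the reacting atoms C1, C4, C5, C8, C2 and H2 close a ring of six there, and every bond that changes lies in it.

The starting molecule is `C=[C:8]([CH:5](C)[C:4]#[CH:1])[CH:2](C)C`. C5 carries the alkyne arm C4-C1 and a methyl group, and it is bonded to C8. C8 is the inner carbon of a terminal alkene and also holds C2, the isopropyl carbon that bears H2. Going round: C2-H2 breaks, C1-H2 forms, C8-C5 breaks. In the drawn structures C2-C8 rises to a double bond, C5-C4 rises to a double bond, and the triple bond C1-C4 drops to a double bond. The molecule splits into two allenes, `C[CH:5]=[C:4]=[CH2:1]` and `C=[C:8]=[C:2](C)C`. H2 ends up on the former alkyne terminus.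

The saddle point and the minima on either side of it were optimised at B3LYP-D3(BJ)/def2-SVP in the gas phase. The two other levels are single points on those geometries.

Questions for later. What does the barrier of this fragmentation come to? By how much does that number differ when the energy is taken at another level? What separates the two ends of the path?

Convention before any energy: barriers are counted from the minimum at the reactant end of the path; unless something else is named they are given in electronic energy, in the gas phase, at B3LYP-D3(BJ)/def2-SVP.

Shifts come ahead of the absolute values. In the calculation, set against B3LYP-D3(BJ)/def2-SVP, M06-2X/def2-TZVP//B3LYP-D3(BJ)/def2-SVP raises the barrier, counted from the minimum at the reactant end of the path, by 9.1 kcal/mol, both in electronic energy in the gas phase. For the third level, set against B3LYP-D3(BJ)/def2-SVP, ωB97M-V/def2-TZVP//B3LYP-D3(BJ)/def2-SVP raises the barrier, counted from the minimum at the reactant end of the path, by 9.7 kcal/mol, both in electronic energy in the gas phase.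

Now the barriers themselves, same order of levels: with the saddle point and the minima on both sides kept as optimised at B3LYP-D3(BJ)/def2-SVP, the barrier in electronic energy above the minimum at the reactant end of the path in the gas phase comes to 59.2 kcal/mol at B3LYP-D3(BJ)/def2-SVP, 68.3 kcal/mol at M06-2X/def2-TZVP and 68.9 kcal/mol at ωB97M-V/def2-TZVP.

Reaction energies, kept apart from the barriers. The geometry's own level yields a reaction energy of 21.8 kcal/mol in electronic energy between the minima at the two ends of the path at B3LYP-D3(BJ)/def2-SVP in the gas phase. The next single point comes out as a reaction energy of 25.3 kcal/mol in electronic energy between the minima at the two ends of the path at M06-2X/def2-TZVP//B3LYP-D3(BJ)/def2-SVP in the gas phase. The remaining one is a reaction energy of 25.4 kcal/mol in electronic energy between the minima at the two ends of the path at ωB97M-V/def2-TZVP//B3LYP-D3(BJ)/def2-SVP in the gas phase.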